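Take the reaction as drawn, `C[C:2](=O)[C@@:3]1(C)[CH:4]=[CH:6][C:9](C)=[CH:8]1>>C[C:2](=O)[C@@H:4]1[C:3](C)=[CH:8][C:9](C)=[CH:6]1`, and ask which bonds you have to make and break. C2-C4 forms and C2-C3 breaks. What is C2? It is the carbonyl carbon of the acetyl group, and you can see that it keeps its oxygen and its methyl group on both sides of the arrow. So the acetyl group leaves C3 and lands on C4, the ring carbon next door.

Now look at the ring. In `C[C:2](=O)[C@@:3]1(C)[CH:4]=[CH:6][C:9](C)=[CH:8]1` five carbons make it up: C3, C4, C6, C9 and C8, and C8 closes back onto C3. C3 carries the acetyl group and a methyl group, and all four of its bonds are single. The two ring double bonds are C4-C6 and C9-C8, and C9 bears the second methyl group.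

What happens to those double bonds? You can count it on the atoms. C3 is left with three neighbours, its methyl group, C4 and C8, so it takes up a double bond. C4 has its hydrogen, C3 and C6, and with the acetyl group it has four neighbours, so it gives up its double bond. C4-C6 drops to a single bond and C3-C8 rises to a double bond. C6-C9 rises to a double bond and C9-C8 drops to a single bond.

That gives you `C[C:2](=O)[C@H:4]1[CH:6]=[C:9](C)[CH:8]=[C:3]1C`. The ring still has five carbons and two double bonds, and C4 is now the carbon with four single bonds, bearing the acetyl group and a hydrogen. The methyl groups stay on C3 and C9, one on each side of C8. No hydrogen changes its carbon. In the reactant C3 is the stereocentre, with four different groups on it; in the product that role falls to C4.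

How high is the saddle point between these two structures? Energies are electronic, at B3LYP-D3(BJ)/def2-SVP; the barrier is counted from the minimum at the reactant end of the path; each number in a solvent rests on single points at the gas-phase geometries and is set against the gas phase; 0.5 kcal/mol or less counts as about the same. For this passage of the acetyl group from C3 to C4 the calculation finds a barrier of 23.2 kcal/mol in the gas phase. The conductor-like model raises the barrier by 0.1 kcal/mol in acetonitrile and raises it by 0.1 kcal/mol in toluene: both count as about the same as in the gas phase. SMD lowers the barrier by 0.1 kcal/mol in acetonitrile and leaves it unchanged to the tenth of a kcal/mol in toluene: both count as about the same as in the gas phase. For each solvent the two continuum models, the conductor-like one and SMD, give barriers within 0.5 kcal/mol of each other. By charge is meant the IAO charge. The labelled atoms are C2, the carbonyl carbon of the acetyl group, and the ring carbons C3, C4, C6, C8 and C9; at them C2-C4 forms, C2-C3 breaks, C3-C8 and C6-C9 rise to double bonds, and C4-C6 and C9-C8 drop to single bonds. Signs aside, the labelled atoms bear about as much charge at the transition state as at the reactant end of the path. Take 100 steps computed alike whose labelled atoms bear about as much charge, signs aside, at the transition state: acetonitrile in the conductor-like model lowers the barrier in 46 of them, leaves it about the same in 36 and raises it in 18; this step is among the 36 with about the same barrier; in SMD acetonitrile leaves this step's barrier about the same.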